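`c1ccc([C:4]2(c3ccccn3)[N:7]=[N:3][CH2:6][S:1]2)nc1`

A: Two pyridyl rings sit on C4, which is also bonded to S1 and N7. At the other side, C6 is a bare methylene between S1 and N3. The drawn ring has five members. Here is the step: `c1ccc([C:4]2(c3ccccn3)[N:7]=[N:3][CH2:6][S:1]2)nc1>>c1ccc([C-:4](c2ccccn2)[S+:1]=[CH2:6])nc1.[N:7]#[N:3]`. C6-N3 and N7-C4 break, N3 and N7 leave as dinitrogen, and S1 stays bonded to C4 and C6.

B: What kind of step is that?

A: The step drawn here, read from left to right, is a loss of dinitrogen from a 2,5-dihydro-1,3,4-thiadiazole to a reactive thiocarbonyl ylide, which goes on to a thiirane in the Barton-Kellogg olefination.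

B: Going by the structures alone, what should set the height of the barrier?

A: The forecaster reasoned that C4 would become the negative end of the ylide. It expected the two pyridyl rings to spread that charge and ease the barrier. It reasoned that the breaking of two sigma bonds in one step should push back against that help.

B: And the energy of the whole step, from the same drawing?

A: The forecaster reasoned that the new nitrogen-nitrogen triple bond and the opened ring should outweigh the two carbon-nitrogen bonds lost. It expected the weak sulfur-carbon pi bond of the ylide to take some of that gain back. The forecaster concluded that the step should release energy.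

B: Now the calculation. How high is the climb?

A: Energies are given in electronic energy at ωB97M-V/def2-TZVP//B3LYP-D3(BJ)/def2-SVP in the gas phase, unless something else is named, and a barrier is counted from the reactant at its lowest located minimum. The calculation finds a 26.6 kcal/mol barrier in electronic energy above the reactant at its lowest located minimum at ωB97M-V/def2-TZVP//B3LYP-D3(BJ)/def2-SVP in the gas phase. The blind forecast of 25.0 kcal/mol for the barrier in electronic energy above the reactant at its lowest located minimum at ωB97M-V/def2-TZVP//B3LYP-D3(BJ)/def2-SVP in the gas phase was 1.6 kcal/mol too low, which counts as a hit.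

B: Where else could the count begin?

A: The path itself starts from the minimum at its reactant end, a starting point of its own. From that point the path shows a 26.7 kcal/mol barrier in electronic energy above the minimum at the reactant end of the path at ωB97M-V/def2-TZVP//B3LYP-D3(BJ)/def2-SVP in the gas phase.

B: Keep the geometries and change the method. What comes out?

A: The barrier in electronic energy above the reactant at its lowest located minimum in the gas phase, always with the saddle point and the minima on both sides as optimised at B3LYP-D3(BJ)/def2-SVP, comes to 19.8 kcal/mol at B3LYP-D3(BJ)/def2-SVP, 16.1 kcal/mol at B3LYP-D3(BJ)/def2-TZVP, 24.2 kcal/mol at M06-2X/def2-TZVP, 27.9 kcal/mol at ωB97X-D/6-311+G(d,p) and 26.6 kcal/mol at ωB97M-V/def2-TZVP.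

B: Same functional, other basis?

A: Set against B3LYP-D3(BJ)/def2-SVP, B3LYP-D3(BJ)/def2-TZVP//B3LYP-D3(BJ)/def2-SVP lowers the barrier, counted from the reactant at its lowest located minimum, by 3.7 kcal/mol, both in electronic energy in the gas phase.

B: And with other functionals?

A: Set against B3LYP-D3(BJ)/def2-SVP, M06-2X/def2-TZVP//B3LYP-D3(BJ)/def2-SVP raises the barrier, counted from the reactant at its lowest located minimum, by 4.4 kcal/mol, both in electronic energy in the gas phase. Alongside it, set against B3LYP-D3(BJ)/def2-SVP, ωB97X-D/6-311+G(d,p)//B3LYP-D3(BJ)/def2-SVP raises the barrier, counted from the reactant at its lowest located minimum, by 8.1 kcal/mol, both in electronic energy in the gas phase.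

B: What about a surrounding medium?

A: Going from the gas phase to a conductor-like polarizable continuum model of acetonitrile at B3LYP-D3(BJ)/def2-SVP, in electronic energy, raises the barrier, counted from the reactant at its lowest located minimum, by 1.8 kcal/mol.

B: The second continuum model?

A: Going from the gas phase to the SMD (solvation model based on density) continuum model of acetonitrile at B3LYP-D3(BJ)/def2-SVP, in electronic energy, raises the barrier, counted from the reactant at its lowest located minimum, by 2.7 kcal/mol.

B: And the other solvent?

A: Going from the gas phase to a conductor-like polarizable continuum model of toluene at B3LYP-D3(BJ)/def2-SVP, in electronic energy, moves the barrier, counted from the reactant at its lowest located minimum, by 1.0 kcal/mol, which counts as about the same. Next, going from the gas phase to the SMD (solvation model based on density) continuum model of toluene at B3LYP-D3(BJ)/def2-SVP, in electronic energy, raises the barrier, counted from the reactant at its lowest located minimum, by 1.8 kcal/mol.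

B: Where does the step end up?

A: The step shows a -2.1 kcal/mol reaction energy in electronic energy between the minima at the two ends of the path at ωB97M-V/def2-TZVP//B3LYP-D3(BJ)/def2-SVP in the gas phase. Another count gives a -2.8 kcal/mol reaction energy in electronic energy between the minima at the two ends of the path at B3LYP-D3(BJ)/def2-SVP in the gas phase. A third count gives a 0.4 kcal/mol reaction energy in electronic energy between the separate, relaxed molecules of the two sides at ωB97M-V/def2-TZVP//B3LYP-D3(BJ)/def2-SVP in the gas phase. The blind forecast of -12.0 kcal/mol for the reaction energy in electronic energy between the separate, relaxed molecules of the two sides at ωB97M-V/def2-TZVP//B3LYP-D3(BJ)/def2-SVP in the gas phase was 12.4 kcal/mol too low.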